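One bond has to be made and none broken in `c1cc(NC([C@@](C)(O)C(F)(F)F)=O)[c:2]c(OC[CH:7]=[CH2:9])c1S(=O)(c1ccncc1)=O>>O=S(=O)(c1ccncc1)c1ccc(NC([C@](C)(C(F)(F)F)O)=O)[c:2]2c1OC[C@H:7]2[CH2:9]`: C7-C2 forms, and C9-C7 turns into a single bond.

Which groups stand at these atoms? C2 is the ring carbon that carries the radical centre as drawn, and its two ring neighbours bear the amide nitrogen and the ether oxygen. The oxygen is joined through a methylene group to C7, the inner alkene carbon, and C9 is the terminal methylene. The sulfonyl group with its pyridine ring stands on the ring carbon next to the oxygen-bearing one. In the product, C7 bears one hydrogen and C9 carries the radical centre.

The drawing shows an attack of an aryl radical on an allyl group that makes a five-membered ring.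

How far apart are C7 and C2 at the transition state, and how much has the alkene bond stretched there?

In the reactant, the alkene carbons show C9-C7 of length 1.32 Å at the reactant end. The transition state has C7-C2 at 2.35 Å at the saddle point and a C9-C7 distance of 1.34 Å at the transition state. The optimised product has C7-C2 at 1.52 Å at the end of the path and a C9-C7 distance of 1.48 Å at the path's product end.

How high is the climb to that transition state, and where does the step end? For the energies, the scale is gas-phase free energy (Grimme's treatment of low modes, 298 K, 1 atm), from the path's first minimum. The source of the coordinates and energies is a neural network potential named OrbMol v2. The calculation returns a barrier of 1.9 kcal/mol. The step as drawn has a reaction energy that comes to -34.8 kcal/mol from the first minimum to the last. The barrier belongs to a single initial conformer. The potential approximates ωB97M-V in def2-TZVPD.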